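What happens in `N/[C:1](N[CH:5]=O)=[CH:6]\O>>N[C:1]1([CH2:6]O)N[C:5]1=O`, and how do I size up its barrier?

Start with the ring of atoms in which the bonds change: at the saddle point, C1, C5, H5 and C6 make up a ring of four atoms. The steps of one class all share one pattern of changing bonds between the same elements; in this step a carbon-carbon bond forms, a carbon-hydrogen bond forms, a carbon-hydrogen bond breaks and a carbon-carbon double bond becomes a single bond; the members are steps that start from one molecule, taken from a public data set and computed anew. In the steps of one class the same bonds change and the same ones share an atom; the members have at most 9 non-hydrogen atoms.

Now take the reactant as drawn. It is an open chain with no ring, built around the double bond C1-C6. C1 carries an amino group and a second nitrogen, and that second nitrogen links it to C5. C6 carries a hydroxyl group and one hydrogen of its own. C5 is a formyl carbon: it bears a double bond to oxygen, the linking nitrogen and H5. The linking nitrogen is the one atom between C1 and C5.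

Here is what the drawing demands. C1-C5 forms, joining the two carbons on either side of that nitrogen. C5-H5 breaks, and C6-H5 forms at the carbon with the hydroxyl group. C1-C6 drops to a single bond.

The product holds a new ring of three atoms: C1, the linking nitrogen and C5, with the carbonyl oxygen on C5. C1 now bears four non-hydrogen neighbours, among them the amino group and C6, which has become the carbon of a hydroxymethyl group.

Measured from the minimum at the reactant end of the path, the two barriers share one level, B3LYP-D3(BJ)/def2-SVP, which also gave geometries and harmonic frequencies; the gas counts as ideal, 1 atm, 298.15 K; in this class one molecule passes through the saddle point. A free energy of activation holds more than the electronic barrier: the changes in zero-point energy and thermal enthalpy, and the entropy change times minus the temperature. This step's barrier is 95.7 kcal/mol in electronic energy and 92.3 kcal/mol in free energy: a correction of -3.4 kcal/mol. Over 53 counted steps of the class: a median correction of -3.0 kcal/mol, -4.1 kcal/mol to -1.1 kcal/mol for four in five; this step's correction lies inside that range. The rule to carry over: electronic barrier less 3.0 kcal/mol gives the barrier in free energy, within 1.9 kcal/mol for at least four in five counted steps. For this step the median correction gives 92.7 kcal/mol, the computed barrier 92.3 kcal/mol: a gap of 0.4 kcal/mol, inside the margin.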